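Let us stand at the reactant end of the path, with every bond still as we draw it, and write the whole step on the board: `C[C:4](C)=[N+:2](C(F)(F)F)[BH3-:1]>>C[CH:4](C)[N:2](C(F)(F)F)[BH2:1]`. On the left, B1 is the boron of the borane; it carries three hydrogens, H1 among them, and is bonded to N2. N2 carries the trifluoromethyl group and stands in a double bond to C4, the imine carbon, which holds two methyl groups. The formal charges are a plus on N2 and a minus on B1. On the right those formal charges are gone: C4 holds the former H1 beside its two methyl groups, N2 is bonded to C4, to B1 and to the trifluoromethyl group, and B1 keeps two hydrogens.

As drawn, from left to right, this step is a hydride shift from boron to carbon in the Lewis adduct of a borane and an imine. The step starts from the Lewis adduct of the borane and the imine, and the B-N bond stays; the saddle point and the path are computed here for that adduct alone, in the gas phase.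

Let us read the drawing bond by bond. H1-C4 forms and B1-H1 breaks, so H1 passes from boron to carbon. C4-N2 drops to a single bond. B1-N2 is drawn as a single bond on both sides. The two methyl groups stay on C4 and the trifluoromethyl group stays on N2 in the drawing.

Before we put heights on the board, we fix our terms. Unless something else is named, barriers are counted from the minimum at the reactant end of the path and given in electronic energy, in the gas phase, at B3LYP-D3(BJ)/def2-SVP. Bond orders are Wiberg bond orders in the IAO basis and charges are IAO charges.

We keep our eyes on H1, the one atom that changes partners. How long are B1-H1 and H1-C4 on the climb? 2% into the stretch of the path in which the bonds change, the electronic energy at B3LYP-D3(BJ)/def2-SVP in the gas phase stands at 16.8 kcal/mol above the minimum at the reactant end of the path; H1-C4 is 2.16 Å long (bond order 0.04), B1-H1 is 1.24 Å long (0.90).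

How high does the path climb? The climb comes out as a 17.0 kcal/mol barrier above the minimum at the reactant end of the path, in electronic energy at B3LYP-D3(BJ)/def2-SVP in the gas phase. Beside it stands a 16.5 kcal/mol barrier above the minimum at the reactant end of the path, in electronic energy at ωB97M-V/def2-TZVP//B3LYP-D3(BJ)/def2-SVP in the gas phase.

Where does the transition state lie? 10% of the stretch of the path in which the bonds change lies before the transition state. At the transition state the two forming and breaking bonds stand, on average, at 10% of their change in bond order; under 40% counts as early and over 60% as late, so it is early; the per cent of the stretch measures something else, the place on the way. Along the path the bonds change in one stage.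

Next we turn to C4 and B1, the two atoms between which H1 moves. How do H1-C4 and B1-H1 stand near the close of that stretch? 99% into the stretch of the path in which the bonds change, the electronic energy at B3LYP-D3(BJ)/def2-SVP in the gas phase stands at 7.9 kcal/mol below the minimum at the reactant end of the path; H1-C4 is 1.12 Å long (bond order 0.87), B1-H1 is 1.99 Å long (0.04).

At 99% of that stretch the path is not yet at its end: the energy there lies 25.0 kcal/mol above the minimum at the product end of the path. For the step as a whole, the calculation gives a reaction energy of -32.9 kcal/mol between the minima at the two ends of the path, in electronic energy at B3LYP-D3(BJ)/def2-SVP in the gas phase.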